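Let us begin with what the forecaster had in front of it: the structures, the bonds that change, the level, the medium and the question asked, and no number from the calculation. We put the same drawing on the board: `CCC(=O)[c:5]1[cH:8][cH:6][cH:9][c:13]([O:11][CH2:12][CH:3]=[CH2:2])[cH:4]1>>CCC(=O)[C:5]1=[CH:4][C:13](=[O:11])[C@H:9]([CH2:2][CH:3]=[CH2:12])[CH:6]=[CH:8]1`. As drawn, from left to right, this step is a Claisen-type [3,3]-sigmatropic rearrangement of an allyl vinyl or allyl aryl ether, sulfide or amine.

Let us read the left side. A six-membered benzene ring carries two groups. C5 bears the propionyl group. C13 bears O11, and O11 carries the allyl chain C12, C3, C2, with its double bond between C3 and C2. C4 stands between C5 and C13. On the other side of C13 sits C9, and C6 and C8 lead round from C9 to C5.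

Now the right side. C9 carries a hydrogen and the chain, attached through C2. C13 is a carbonyl carbon, and the chain has its double bond at C12-C3. The ring now has double bonds at C5-C4 and C6-C8. So C9-C2 forms and O11-C12 breaks in the same step. C13-O11 rises to a double bond, and C3-C2 drops to a single bond. The atoms C9, C13, O11, C12, C3 and C2 make up the ring of the transition state, a chair.

What can somebody make of this with no computer at hand? The forecaster reasoned that the ring must give up its benzene character at the transition state. It thought that this loss should set the height of the barrier. The forecaster expected O11-C12 to be stretched at the saddle point and C9-C2 to be still long, since breaking should run slightly ahead of making. The forecaster judged that both bonds should stand roughly midway, and it concluded that the transition state should be central.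

Now to the optimised structures, beginning with the bond that goes. We write up an O11-C12 distance of 1.42 Å at the reactant end of the path and next to it an O11-C12 distance of 2.14 Å at the transition state. The forecast of 1.95 Å for O11-C12 is 0.19 Å shorter than the calculated value.

The bond that closes gives us a C9-C2 distance of 1.57 Å at the product end of the path and a C9-C2 distance of 2.19 Å at the transition state. The forecast of 2.25 Å for C9-C2 is 0.06 Å longer than the calculated value and counts as a hit.

How far has each bond come? The charges are IAO charges and the bond orders are of Wiberg's kind, in the IAO basis, at B3LYP-D3(BJ)/def2-SVP. The saddle point carries O11-C12 with a bond order of 0.29 at the transition state and C9-C2 with a bond order of 0.38. O11-C12 has made 70% of its change in bond order, and C9-C2 has made 40% of its change in bond order. The two forming and breaking bonds have made 55% of their change in bond order on average. The blind forecast that the transition state would be central holds: this is a central transition state. At the transition state, O11-C12 is further along than C9-C2, and the path has a single stage.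

What of the other bonds? Along the chain we note C12-C3 with a bond order of 1.52 at the transition state and C3-C2 with a bond order of 1.42. At the oxygen we note C13-O11 with a bond order of 1.45 and C9-C13 with a bond order of 1.17. Round the ring stand C9-C6 with a bond order of 1.25 and C13-C4 with a bond order of 1.19. Toward the propionyl group stand C6-C8 with a bond order of 1.60 and C5-C4 with a bond order of 1.54.

What do the charges do on the two atoms of the breaking bond? The calculation has O11 with a charge of -0.33 e at the reactant end of the path and O11 with a charge of -0.44 e at the transition state. Its partner has C12 with a charge of -0.04 e at the reactant end of the path and C12 with a charge of -0.15 e at the transition state.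

We come to the energies. Unless the sentence names something else, read every energy as free energy (harmonic, 1 atm) at ωB97M-V/def2-TZVP on geometries from B3LYP-D3(BJ)/def2-SVP in the gas phase and every barrier as measured from the minimum at the reactant end of the path. For the whole step we write down a reaction energy of 10.5 kcal/mol at ωB97M-V/def2-TZVP//B3LYP-D3(BJ)/def2-SVP in the gas phase, in free energy (harmonic, 1 atm), between the minima at the two ends of the path.

What of the surroundings? The barrier, counted from the reactant at its lowest located minimum, falls by 1.9 kcal/mol on the way from the gas phase into a conductor-like polarizable continuum model of acetonitrile, at B3LYP-D3(BJ)/def2-SVP, in electronic energy. The barrier, counted from the reactant at its lowest located minimum, falls by 1.5 kcal/mol on the way from the gas phase into the SMD (solvation model based on density) continuum model of acetonitrile, at B3LYP-D3(BJ)/def2-SVP, in electronic energy. The barrier, counted from the reactant at its lowest located minimum, moves by 0.8 kcal/mol on the way from the gas phase into the SMD (solvation model based on density) continuum model of toluene, at B3LYP-D3(BJ)/def2-SVP, in electronic energy: the two values count as about the same.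

How high does the saddle point stand above the reactant? Keeping the structures of the saddle point and of the minima on both sides as B3LYP-D3(BJ)/def2-SVP gave them, the barrier in free energy (harmonic, 1 atm) above the minimum at the reactant end of the path in the gas phase is 34.2 kcal/mol at B3LYP-D3(BJ)/def2-SVP, 32.5 kcal/mol at B3LYP-D3(BJ)/6-31G(d), 41.3 kcal/mol at M06-2X/6-31G(d), 38.5 kcal/mol at ωB97X-D/6-311+G(d,p) and 39.9 kcal/mol at ωB97M-V/def2-TZVP. The blind forecast of 34.0 kcal/mol for the barrier in free energy (harmonic, 1 atm) above the minimum at the reactant end of the path at ωB97M-V/def2-TZVP//B3LYP-D3(BJ)/def2-SVP in the gas phase lies 5.9 kcal/mol under the calculated value.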